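`O=[N+]([O-])c1ccc([C:5]#[N+:2][O-:7])cc1.FC(F)(F)[C:1]#[CH:9]`

Notes on this one, starting from the drawing. C5 carries a phenyl ring with a nitro group para to it, and C5 is triply bonded to N2, which bears a formal positive charge and holds O7 with a formal negative charge. In the other molecule, C1 carries the trifluoromethyl group and C9 carries a hydrogen, the two joined by a triple bond. Written out, the step is `O=[N+]([O-])c1ccc([C:5]#[N+:2][O-:7])cc1.FC(F)(F)[C:1]#[CH:9]>>O=[N+]([O-])c1ccc(-[c:5]2[n:2][o:7][c:1](C(F)(F)F)[cH:9]2)cc1`. As drawn, from left to right, this step is a 1,3-dipolar cycloaddition of a nitrile oxide to an alkyne. Two bonds form, C5-C9 and O7-C1. In the drawn product, a five-membered ring holds C5, N2, O7, C1 and C9, with the nitrophenyl ring still on C5 and the trifluoromethyl group still on C1.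

What should one expect from these structures alone? The forecaster reasoned that the trifluoromethyl group would strongly lower the alkyne orbitals. That should make the orbital interaction with the nitrile oxide a good one. Activation by the fluorinated group should then bring the barrier below that of the unsubstituted case. For the reaction energy, the forecaster argued that two pi bonds would be traded for two sigma bonds. The new aromatic ring would also be conjugated with the nitroaryl group, so the step should run downhill.

Time for numbers. Unless something else is named, an energy here is an electronic energy at ωB97M-V/def2-TZVP on geometries from B3LYP-D3(BJ)/def2-SVP in the gas phase and a barrier is counted from the separated molecules. The calculation gives a barrier that comes to 13.3 kcal/mol above the separated molecules, in electronic energy at ωB97M-V/def2-TZVP//B3LYP-D3(BJ)/def2-SVP in the gas phase. The blind forecast of 12.0 kcal/mol for the barrier in electronic energy above the separated molecules at ωB97M-V/def2-TZVP//B3LYP-D3(BJ)/def2-SVP in the gas phase lies 1.3 kcal/mol under the calculated value and counts as a hit.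

Now the kind of energy, same saddle point. With zero-point energy the step has a barrier that comes to 13.6 kcal/mol above the separated molecules, in electronic energy with zero-point energy at ωB97M-V/def2-TZVP//B3LYP-D3(BJ)/def2-SVP in the gas phase. At B3LYP-D3(BJ)/def2-SVP in the gas phase, electronic energy with zero-point energy in place of electronic energy moves the barrier, counted from the separated molecules, by 0.3 kcal/mol: the two values count as about the same. Enthalpy gives a barrier that comes to 13.4 kcal/mol above the separated molecules, in enthalpy at ωB97M-V/def2-TZVP//B3LYP-D3(BJ)/def2-SVP in the gas phase. At B3LYP-D3(BJ)/def2-SVP in the gas phase, enthalpy in place of electronic energy moves the barrier, counted from the separated molecules, by 0.1 kcal/mol: the two values count as about the same. In harmonic free energy the step faces a barrier that comes to 24.8 kcal/mol above the separated molecules, in free energy (harmonic, 1 atm) at ωB97M-V/def2-TZVP//B3LYP-D3(BJ)/def2-SVP in the gas phase. At B3LYP-D3(BJ)/def2-SVP in the gas phase, free energy (harmonic, 1 atm) in place of electronic energy raises the barrier, counted from the separated molecules, by 11.5 kcal/mol. Treating the low modes after Grimme, the calculation reports a barrier that comes to 26.1 kcal/mol above the separated molecules, in free energy (low modes after Grimme, 1 atm) at ωB97M-V/def2-TZVP//B3LYP-D3(BJ)/def2-SVP in the gas phase. At B3LYP-D3(BJ)/def2-SVP in the gas phase, free energy (low modes after Grimme, 1 atm) in place of electronic energy raises the barrier, counted from the separated molecules, by 12.8 kcal/mol.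

The standard state of a dissolved species is the fixed reference concentration, stated per litre, at which its free energy is counted, in place of a fixed gas pressure. On that footing the harmonic treatment yields a barrier that comes to 22.9 kcal/mol above the separated molecules, in free energy (harmonic, 1 M) at ωB97M-V/def2-TZVP//B3LYP-D3(BJ)/def2-SVP in the gas phase. The low-mode treatment yields a barrier that comes to 24.2 kcal/mol above the separated molecules, in free energy (low modes after Grimme, 1 M) at ωB97M-V/def2-TZVP//B3LYP-D3(BJ)/def2-SVP in the gas phase.

Next, the level of theory, with the geometries kept. On the geometries optimised at B3LYP-D3(BJ)/def2-SVP, the saddle point's and those of the minima on both sides, the barrier in electronic energy above the separated molecules in the gas phase comes to 9.6 kcal/mol at B3LYP-D3(BJ)/def2-SVP, 7.7 kcal/mol at B3LYP-D3(BJ)/6-31G(d), 14.6 kcal/mol at M06-2X/6-311+G(d,p), 9.6 kcal/mol at PBE0-D3(BJ)/def2-SVP and 13.3 kcal/mol at ωB97M-V/def2-TZVP. Set against the geometry's own level, going from B3LYP-D3(BJ)/def2-SVP to B3LYP-D3(BJ)/6-31G(d)//B3LYP-D3(BJ)/def2-SVP, in electronic energy in the gas phase, lowers the barrier, counted from the separated molecules, by 1.9 kcal/mol. Then going from B3LYP-D3(BJ)/def2-SVP to M06-2X/6-311+G(d,p)//B3LYP-D3(BJ)/def2-SVP, in electronic energy in the gas phase, raises the barrier, counted from the separated molecules, by 5.0 kcal/mol. Finally, going from B3LYP-D3(BJ)/def2-SVP to PBE0-D3(BJ)/def2-SVP//B3LYP-D3(BJ)/def2-SVP, in electronic energy in the gas phase, moves the barrier, counted from the separated molecules, by 0.0 kcal/mol: the two values count as about the same.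

Where the step leads comes at the end. The path closes with a reaction energy of -85.3 kcal/mol between the minima at the two ends of the path, in electronic energy at ωB97M-V/def2-TZVP//B3LYP-D3(BJ)/def2-SVP in the gas phase. The same path has a reaction energy of -80.0 kcal/mol between the minima at the two ends of the path, in electronic energy at B3LYP-D3(BJ)/def2-SVP in the gas phase. The step also carries a reaction energy of -87.2 kcal/mol between the separate, relaxed molecules of the two sides, in electronic energy at ωB97M-V/def2-TZVP//B3LYP-D3(BJ)/def2-SVP in the gas phase. The blind forecast of -65.0 kcal/mol for the reaction energy in electronic energy between the separate, relaxed molecules of the two sides at ωB97M-V/def2-TZVP//B3LYP-D3(BJ)/def2-SVP in the gas phase lies 22.2 kcal/mol over the calculated value.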